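On seeing `C/[N:7]=[C:1](/C)[C:6](C)=[C:5]=N`, the forecaster thought of a ring closure in which N7 would swing onto C5. The drawn structures show what that entails. N7 carries a methyl group and is doubly bonded to C1. C1 is joined to C6. C6 is doubly bonded to C5, and C5 is in turn doubly bonded to a terminal nitrogen that bears one hydrogen. In the product `[H]/N=[C:5]1\[N:7](C)[C:1](C)=[C:6]1C` the atoms N7, C1, C6 and C5 make up a ring of four atoms, and the terminal nitrogen remains outside the ring, still doubly bonded to C5. N7-C5 forms. C1-N7 drops to a single bond. C1-C6 rises to a double bond. C6-C5 drops to a single bond.

The forecaster reasoned that the closure would behave as an internal addition of the nitrogen lone pair to the cumulated carbon. It reasoned that C5 should be the site readiest to accept that pair, since the terminal nitrogen could take up the charge. Such charge separation was expected to keep the barrier under that of a purely pericyclic closure of a neutral diene. The methyl groups were expected to help, both by making N7 the stronger nucleophile and by keeping the two ends of the chain close. For the new bond, the forecaster pictured a transition state in which bonding would be under way but incomplete, so that its length should lie about midway between contact distance and the final single bond. From the barrier it had in mind and a mild release of energy, the forecaster concluded that the transition state should lie in the middle of the path.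

The calculation locates one saddle point for this closure, with a single imaginary frequency of 588i cm-1, and the path has a single stage. Its geometry shows N7-C5 measuring 2.14 Å at the transition state, and the closed ring has N7-C5 measuring 1.47 Å at the product end of the path. For the electronic description, the bond orders are of Wiberg's kind, in the IAO basis and the charges are IAO charges. The calculation gives a bond order of 0.39 for N7-C5 at the transition state, and N7-C5 stands at 37% of its change in bond order. The three bonds of the chain stand beside it with a bond order of 1.32 for C6-C5, a bond order of 1.37 for C1-C6 and a bond order of 1.35 for C1-N7. The polarity of the two ends can be read from the charges. The open chain has N7 with a charge of -0.29 e at the reactant end of the path and C5 with a charge of 0.21 e. At the saddle point the calculation gives N7 with a charge of -0.38 e at the transition state and C5 with a charge of 0.26 e.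

The energies come next, and barriers are counted from the minimum at the reactant end of the path; unless something else is named they are given in electronic energy, in the gas phase, at B3LYP-D3(BJ)/def2-SVP. The calculation gives a reaction energy of 0.2 kcal/mol in electronic energy between the minima at the two ends of the path at B3LYP-D3(BJ)/def2-SVP in the gas phase. For the climb, the same saddle point gives a barrier in electronic energy above the minimum at the reactant end of the path in the gas phase of 40.2 kcal/mol at M06-2X/def2-TZVP, 38.1 kcal/mol at ωB97M-V/def2-TZVP and 35.9 kcal/mol at B3LYP-D3(BJ)/def2-SVP.

The verdicts follow item by item. On the length of the new bond, the blind forecast of 2.00 Å for N7-C5 at the transition state came out 0.14 Å too short, which counts as a hit. On the height of the climb, the blind forecast of 21.0 kcal/mol for the barrier in electronic energy above the minimum at the reactant end of the path at B3LYP-D3(BJ)/def2-SVP in the gas phase came out 14.9 kcal/mol too low. On the place of the saddle point along the path, the blind forecast that the transition state would be central does not hold: this is an early transition state.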